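In `[C-:2]#[O+:11].C[NH:6][C:7]#N>>C[NH:6][C:2](=[O:11])[C:7]#N`, the first reaction, two bonds form and one breaks. The new bonds are C2-C7 and N6-C2, and the bond that breaks is N6-C7. In `C=C(C)N(C)[N:10]=[C:5]=N.[CH4:9]>>[H]/N=[C:5](\[NH:10]N(C)C(=C)C)[CH3:9]`, the second reaction, two bonds again form and one breaks. Its new bonds are C9-C5 and N10-H9, and the bond that breaks is C9-H9.

Carbon monoxide is drawn with a triple bond between C2 and O11, a formal negative charge on C2 and a formal positive charge on O11. Its partner is methylcyanamide. There N6 carries a methyl group and a hydrogen, and C7, the carbon of the cyano group, is bonded directly to N6. Reading across the arrow, C2 enters between N6 and C7. N6-C7 is lost, and C2 takes up N6 on one side and C7 on the other. C2 ends with three neighbours: N6, C7 and O11. C2-O11 is drawn as a double bond in the product, and the formal charges of the starting drawing are gone. The cyano group keeps its triple bond, and the methyl group and the hydrogen stay on N6. What stands at the end that was absent at the start is a carbonyl group between an amide nitrogen and a cyano group. The three bonds that form or break run among three atoms alone, C2, N6 and C7, with O11 attached to C2 outside that set. The hydrogens of this reaction sit on the methyl group and on N6, and each of them stays where it is drawn.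

Methane supplies both C9 and H9. Its partner holds a cumulated unit of nitrogen, carbon and nitrogen: N10 is doubly bonded to C5, and C5 is doubly bonded to a terminal nitrogen that bears a hydrogen. On its other side N10 is attached to a further nitrogen, which carries a methyl group and an isopropenyl group. Reading across the arrow, C9-H9 breaks, the methyl carbon C9 goes to C5, and H9 goes to N10. N10-C5 drops to a single bond. The terminal nitrogen keeps its double bond to C5 and its hydrogen, and the nitrogen-nitrogen bond and the isopropenyl group stand unchanged in the product. C5 ends bearing a methyl group, the terminal nitrogen and N10, and N10 now bears the former H9. The four bonds named for this reaction run among four atoms, C9, H9, N10 and C5, which close a circuit. The hydrogens here sit on methane, on the terminal nitrogen, on the methyl group and on the isopropenyl group, and H9 is the one that changes its partner.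

The two drawings share some features. Each reaction ends with a new carbon-carbon bond at a carbon that began in a multiple bond to a heteroatom, and in each that multiple bond ends one order down in the drawing. No ring appears in either drawing, on either side of the arrow. The contrasts are plain too. The bond that breaks is a carbon-nitrogen bond in the first reaction and a carbon-hydrogen bond in the second. In the first reaction one carbon receives both new bonds, and the cyano group changes its neighbour from a nitrogen to a carbon. In the second reaction the new bonds end on two different atoms, and the methyl group and the hydrogen of methane part company to settle on neighbouring atoms. Side by side, in the second reaction a hydrogen is among the atoms whose bonds form or break, in the first reaction none is; both start from two molecules and end as one; the two are paired because their electronic barriers lie within 5.0 kcal/mol, their heavy atoms within three, they share no molecule and are not of one class.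

Each barrier is counted from the separated molecules; all stand at ωB97M-V/def2-TZVP on geometries from B3LYP-D3(BJ)/def2-SVP in the gas phase. A frequency calculation at B3LYP-D3(BJ)/def2-SVP gives the zero-point and thermal terms; the temperature is 298.15 K.

The first reaction's barrier in kcal/mol: electronic energy 67.6; with zero-point energy 67.9; enthalpy 66.9; free energy (harmonic, 1 atm) 77.6; free energy (low modes after Grimme, 1 M) 75.7.

The second reaction's barrier in kcal/mol: electronic energy 70.7; with zero-point energy 68.8; enthalpy 67.8; free energy (harmonic, 1 atm) 77.6; free energy (low modes after Grimme, 1 M) 76.2.

At 298.15 K a move of the standard state from 1 atm to 1 M takes 1.9 kcal/mol (RT ln 24.46) off both free-energy barriers: two molecules become one saddle point in each reaction. The low modes' treatment after Grimme moves the first reaction's barrier by about +0.1 and the second's by about +0.5 kcal/mol in the last step, apart from the standard state.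

In electronic energy the second reaction's barrier is the higher by 3.1 kcal/mol; in free energy (low modes after Grimme, 1 M) the two lie within 1.0 kcal/mol of each other: the gap has closed to within that mark. Step by step, the first reaction's barrier less the second's changes by +2.2 with zero-point energy, by 0.0 on the way to enthalpy, by +0.9 on the way to free energy and by -0.5 kcal/mol in the last step: together +2.6 kcal/mol, from -3.1 kcal/mol in electronic energy to -0.5 kcal/mol in free energy (low modes after Grimme, 1 M); a plus raises the first reaction's barrier against the second's. Of the four steps zero-point energy moves the gap most; among pairs of this kind (a hydrogen at the changing bonds in one reaction alone; both from two molecules to one) chosen as this one is, computed alike, in which one step leads at all, it is that step in 57 of every 100. Adding zero-point energy moves the second reaction's barrier by -1.9 and the first reaction's by +0.3 kcal/mol: the second reaction's step is the lower.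

C9-H9 sits in methane, on the left of the second reaction as drawn, where it joins the carbon bound for C5 to the hydrogen bound for N10. As drawn, the first reaction starts with four bonds to hydrogen, the second with thirteen. Above 2,500 cm-1 the first reaction has four modes in the two separate molecules and four at the saddle point, the second thirteen and twelve; in both the first count equals the number of bonds to hydrogen atoms; in the second reaction one bond to hydrogen breaks, C9-H9, and one such mode is missing at the saddle point; in the first reaction none breaks and none is missing.

Of the two zero-point steps the modes above 2,500 cm-1 give -0.2 in the first reaction and -4.8 kcal/mol in the second, the lower in the second reaction; all other modes together give +0.5 in the first and +2.9 kcal/mol in the second. In this pair, as in 67 of 100 of its kind, the lower zero-point step is that of the reaction with a hydrogen among the atoms whose bonds form or break; here every pair of the kind is counted, whichever step leads, and only the two zero-point steps are compared.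

In the second reaction one stretch of a bond to hydrogen, a mode above 2,500 cm-1, is there in the two separate molecules and not at the saddle point: that of the bond that breaks; its zero-point energy comes off the barrier; of the gap of 4.6 kcal/mol that the modes above 2,500 cm-1 put between the two zero-point steps, all other modes together close 2.4 kcal/mol again.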